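On the ring of `CC(C)O/C=[C:4]1\[CH2:1][C:9](=O)[O:7]1`, the carbon C4 carries an exocyclic double bond to an unlabelled methine carbon, and that methine carbon bears an isopropoxy group through its ether oxygen. C4 itself has no hydrogen: its other two neighbours are the methylene carbon C1 and the ring oxygen O7. C1 bears two hydrogens and no other substituent, and its other neighbour is C9, a carbonyl carbon that holds an exocyclic oxygen and is bonded to O7. The ring has four members, in the sequence C4, C1, C9, O7. The step as drawn is `CC(C)O/C=[C:4]1\[CH2:1][C:9](=O)[O:7]1>>CC(C)OC=[C:4]=[O:7].O=[C:9]=[CH2:1]`. The step drawn here, read from left to right, is a [2+2] cycloreversion of a 4-alkylidene beta-lactone to two ketenes.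

Both bonds that break are ring bonds, C1-C4 and C9-O7, and in the sequence of the ring they stand opposite each other. No new connection between atoms forms in the step as drawn: the two remaining ring bonds are the ones that change order. C1-C9 rises to a double bond, and O7-C4 rises to a double bond. The ring is thus divided into two fragments of two ring atoms each, C4 with O7 and C1 with C9. The isopropoxy group and the methine carbon stand outside these changes. C4 now bears two double bonds, one to O7 and one to the methine carbon, and is the central carbon of `CC(C)OC=C=O`, whose terminal carbon carries the isopropoxy group and one hydrogen. C9 likewise bears two double bonds, one to its carbonyl oxygen and one to C1, and is the central carbon of `[CH2:1]=[C:9]=O`, with C1 as its methylene end.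

Counted from the reactant at its lowest located minimum; in this class one molecule passes through the saddle point; all at B3LYP-D3(BJ)/def2-SVP, geometries and harmonic frequencies too, as an ideal gas at 298.15 K and 1 atm. Added here are the changes in zero-point energy and thermal enthalpy and the entropy term, which is minus the temperature times the change in entropy. A correction of -3.3 kcal/mol leads from 49.3 kcal/mol in electronic energy to 46.0 kcal/mol in free energy. The entropy term alone comes to -0.8 kcal/mol: a single molecule keeps its translation and nearly all its rotation on the way to the saddle point. 55 reactions of the class are counted: their median correction is -3.2 kcal/mol, and four of five run from -3.7 kcal/mol to -2.8 kcal/mol; here it lies inside that range. Taking 3.2 kcal/mol off the electronic barrier of each of these reactions gave the one in free energy to within 0.5 kcal/mol in at least four cases in five: the margin to keep. Here: 49.3 kcal/mol less 3.2 kcal/mol leaves 46.1 kcal/mol, against 46.0 kcal/mol computed: 0.1 kcal/mol apart, inside the margin.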